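Start at the reactant end and trust only the drawing: `Clc1cccc([C:5]([CH:1]=[C:8]=[O:3])=[O:2])c1.C[C:10]#[CH:6]>>C[c:10]1[o:2][c:5](-c2cccc(Cl)c2)[cH:1][c:8](=[O:3])[cH:6]1`. The step drawn here, read from left to right, is a [4+2] cycloaddition of an alpha-oxoketene with an alkyne to a 4H-pyran-4-one.

Two separate molecules stand on the left. The ketene molecule carries a chlorophenyl ring on C5; that carbon also holds the carbonyl oxygen O2 and is joined by a single bond to C1. C1 bears one hydrogen and is double-bonded to C8, and C8 is double-bonded to O3. The alkyne is short: its triple bond joins C6, which bears the terminal hydrogen, to C10, which bears the methyl group. The right side of the drawing holds one molecule with a six-membered ring, and that ring contains one oxygen. Walking round the ring gives O2, C5, C1, C8, C6, C10 and back to O2. Two bonds form to close it: O2-C10 forms between the carbonyl oxygen and the methyl-bearing alkyne carbon, and C8-C6 forms between the ketene carbon and the terminal alkyne carbon. The drawn ring also demands a rewrite of the existing bonds: C5-C1 rises to a double bond, O2-C5 drops to a single bond, C1-C8 drops to a single bond, and C6-C10 drops from a triple to a double bond.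

Two conventions apply from here on. Unless something else is named, an energy here is an electronic energy at B3LYP-D3(BJ)/def2-SVP in the gas phase, and a barrier is counted from the complex of the two partners. The bond orders are of Wiberg's kind, in the IAO basis.

What separates O2 from C10, and C8 from C6, at the opening of the stretch in which the bonds change? 1% into the stretch of the path in which the bonds change, the electronic energy at B3LYP-D3(BJ)/def2-SVP in the gas phase stands at 11.0 kcal/mol above the complex of the two partners; O2-C10 is 2.55 Å long (bond order 0.02), C8-C6 is 2.44 Å long (0.09).

Do C8-C6 and O2-C10 change together or one after the other? Along the path C8-C6 changes before O2-C10.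

With C8-C6 and O2-C10 in view, where does the transition state lie? The transition state lies at 31% of the stretch of the path in which the bonds change.

How far have O2-C10, C8-C6 and their neighbouring bonds come there? Judged by how far the bond changes have come at the transition state, 24% on average (under 40% early, over 60% late), the transition state is early; the per cent of the stretch says where it lies on the way, which is another measure.

How high is the climb to the saddle between C8-C6 and O2-C10? The calculation returns a barrier in electronic energy above the complex of the two partners at B3LYP-D3(BJ)/def2-SVP in the gas phase that comes to 17.3 kcal/mol, set beside a barrier in electronic energy above the complex of the two partners at ωB97M-V/def2-TZVP//B3LYP-D3(BJ)/def2-SVP in the gas phase that comes to 23.4 kcal/mol.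

What do O2-C10 and C8-C6 look like at that saddle? 31% into the stretch of the path in which the bonds change, the electronic energy at B3LYP-D3(BJ)/def2-SVP in the gas phase stands at 17.3 kcal/mol above the complex of the two partners; O2-C10 is 2.36 Å long (bond order 0.11), C8-C6 is 1.97 Å long (0.40).

At 31% of that stretch the path is not yet at its end: the energy there lies 75.6 kcal/mol above the minimum at the product end of the path. Next comes a reaction energy in electronic energy between the minima at the two ends of the path at B3LYP-D3(BJ)/def2-SVP in the gas phase that comes to -58.3 kcal/mol.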